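The forecaster could see the drawn structures, the list of bonds that change, and the method that was going to be used. Hidden from it was every number of the calculation: every energy, every distance, every charge. The starting material is `CN1COC1`, a four-membered ring in which a nitrogen that carries a methyl group and an oxygen sit across from each other, with a methylene group on either side. With its atom labels it reads `C[N:8]1[CH2:4][O:2][CH2:6]1`. The products are `[CH2:4]=[N:8]C` and `[CH2:6]=[O:2]`. To get there, C6-N8 breaks and C4-O2 breaks. Of the two ring bonds that stay, C4-N8 rises to a double bond and C6-O2 rises to a double bond. The ring is thus cut across into two pieces, each keeping one heteroatom and one methylene group.

The forecaster reasoned that a ring of this size cannot open both bonds evenly and would go through a distorted saddle point with one bond stretched beyond the other. It expected this to make the barrier high. It thought that the lone pairs on the ring nitrogen and oxygen would support the growing double bonds and the partial charges, so that the climb should stay below that of an all-carbon ring. The forecaster argued that the methyl group would feed electron density to N8 and help it build the new double bond to C4. It expected both breaking bonds to be stretched beyond their resting lengths at the saddle point, and it guessed C6-N8 to be the longer of the two. The forecaster judged that much bond breaking would be done while the new double bonds were only partly made, and it concluded that the transition state would be central.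

Now to the optimised geometries, starting with the ring itself. In the starting ring the calculation has a C6-N8 distance of 1.46 Å at the reactant end of the path and a C4-O2 distance of 1.43 Å. The first bond to follow to the saddle point is the one next to nitrogen, where the optimised structure has a C6-N8 distance of 1.48 Å at the transition state. On this distance, the forecast of 2.10 Å for C6-N8 came out 0.62 Å too long. The bond next to oxygen comes next, and the same structure shows a C4-O2 distance of 2.04 Å. The forecast of 2.00 Å for C4-O2 came out 0.04 Å too short, which counts as a hit.

Distances are one way to look at a bond, and bond orders are another. For these, charges are IAO charges and bond orders are Wiberg bond orders in the IAO basis, at B3LYP-D3(BJ)/def2-SVP. Among the two breaking bonds, the bond order of C4-O2 at the transition state, 0.45, is smaller than that of C6-N8, 0.92. The two bonds that stay in the fragments appear as C4-N8 with a bond order of 1.43 at the transition state and C6-O2 with a bond order of 1.10. Counted as progress, C4-O2 has made 53% of its change in bond order, while C6-N8 has made 8% of its change in bond order. As to their mean, the two breaking bonds have made 30% of their change in bond order on average. The charges can be followed on the two heteroatoms. Oxygen carries -0.42 e on O2 at the reactant end of the path and -0.61 e on O2 at the transition state. Nitrogen carries -0.28 e on N8 at the reactant end of the path and -0.12 e on N8 at the transition state. Where the saddle point lies on the way from ring to fragments is the next question, and here the blind forecast that the transition state would be central does not hold: this is an early transition state.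

What remains is the height of the climb. For the energies, the level is ωB97M-V/def2-TZVP//B3LYP-D3(BJ)/def2-SVP in the gas phase and the energies are given in electronic energy, unless something else is named; a barrier is counted from the minimum at the reactant end of the path. The two ends of the path are linked by a -0.2 kcal/mol reaction energy in electronic energy between the minima at the two ends of the path at ωB97M-V/def2-TZVP//B3LYP-D3(BJ)/def2-SVP in the gas phase. The functional used for the geometries returns a 39.6 kcal/mol barrier in electronic energy above the minimum at the reactant end of the path at B3LYP-D3(BJ)/def2-SVP in the gas phase. A second functional on the same geometries yields a 44.8 kcal/mol barrier in electronic energy above the minimum at the reactant end of the path at M06-2X/def2-TZVP//B3LYP-D3(BJ)/def2-SVP in the gas phase. The third one arrives at a 42.3 kcal/mol barrier in electronic energy above the minimum at the reactant end of the path at ωB97M-V/def2-TZVP//B3LYP-D3(BJ)/def2-SVP in the gas phase. Against that figure, the blind forecast of 45.0 kcal/mol for the barrier in electronic energy above the minimum at the reactant end of the path at ωB97M-V/def2-TZVP//B3LYP-D3(BJ)/def2-SVP in the gas phase came out 2.7 kcal/mol too high.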